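Which bonds have to be made and which broken, label by label, in `COC(=O)[C:2]1=[CH:6][C@H:9]2C[C@@](C)(C(F)(F)F)[C@@H:7]1[O:8][C:1]2=O>>COC(=O)[C:2]1=[CH:7][C@](C)(C(F)(F)F)C[CH:9]=[CH:6]1.O=[C:1]=[O:8]`? The step drawn here, read from left to right, is a retro-Diels-Alder loss of carbon dioxide from the bicyclic adduct of a 2-pyrone and an alkene. Two bonds break: C9-C1 and C7-O8. No pair of atoms that stood apart in the reactant is newly joined; what is new on the product side are double bonds.

What are you looking at on the left? The reactant `COC(=O)[C:2]1=[CH:6][C@H:9]2C[C@@](C)(C(F)(F)F)[C@@H:7]1[O:8][C:1]2=O` has two bridgehead carbons, C7 and C9, joined by three bridges. One bridge is C2 and C6, with a double bond between them. One is O8 and C1. The third is a methylene carbon on C9, linked to a carbon on C7 that bears a methyl group and a trifluoromethyl group. Each broken bond has one end on a bridgehead carbon and its other end in the bridge of O8 and C1. C2 carries the methyl ester group, C1 carries a doubly bonded oxygen, and C6, C7 and C9 each carry one hydrogen.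

And on the right? You find two molecules. One is carbon dioxide, `O=[C:1]=[O:8]`, built from C1, O8 and the doubly bonded oxygen of C1. The other is `COC(=O)[C:2]1=[CH:7][C@](C)(C(F)(F)F)C[CH:9]=[CH:6]1`, whose ring has six members, all of them carbon, and two double bonds. In that ring, C9-C6 rises to a double bond and C2-C7 rises to a double bond, while C6-C2 drops to a single bond. In the small molecule, O8-C1 rises to a double bond.

Only the level of the energy changes: the geometries are those of B3LYP-D3(BJ)/def2-SVP; electronic energies in the gas phase are used throughout; by reaction energy is meant the difference between the separate, relaxed molecules of the two sides. This step's reaction energy reads -4.0 kcal/mol at B3LYP-D3(BJ)/def2-SVP and -11.3 kcal/mol at B3LYP-D3(BJ)/def2-TZVP: the reaction energy shifts by -7.3 kcal/mol. Within the class, over 384 counted steps, the median shift is -6.7 kcal/mol, with eight of ten between -7.5 kcal/mol and -6.2 kcal/mol; this step, one of those counted, lies inside that span. For a further step of this class, take 6.7 kcal/mol off the value at B3LYP-D3(BJ)/def2-SVP, and the result estimates its reaction energy at B3LYP-D3(BJ)/def2-TZVP, allowing 0.8 kcal/mol (how far the span above reaches from its median); what the margin covers is the shift's spread among the counted steps, not the error of either level. On this step: -4.0 kcal/mol less 6.7 kcal/mol gives -10.7 kcal/mol, where B3LYP-D3(BJ)/def2-TZVP gives -11.3 kcal/mol, 0.6 kcal/mol away, inside the margin.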